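Start with what sits at the reacting atoms in `O=C1CC[N+:9](=[CH2:4])[N-:2]1.C1CC1[CH:8]=[CH2:3]>>O=C1CC[N:9]2[CH2:4][C@@H:8](C3CC3)[CH2:3][N:2]12`. The step drawn here, read from left to right, is a 1,3-dipolar cycloaddition of an azomethine imine to an alkene. The azomethine imine `O=C1CC[N+:9](=[CH2:4])[N-:2]1` is a five-membered ring of two adjacent nitrogens, two methylene carbons and a carbonyl carbon. N9 carries the formal positive charge and is double-bonded to C4, a methylene outside the ring. N2 carries the formal negative charge; its two neighbours are N9 and the carbonyl carbon. The alkene `C1CC1[CH:8]=[CH2:3]` has two distinct ends: C3 is a methylene end, and C8 bears one hydrogen and a cyclopropyl group. Two bonds form in this step: C4-C8 joins the methylene of the azomethine imine to the substituted alkene carbon, and N2-C3 joins the negatively charged nitrogen to the methylene end of the alkene. C4-N9 drops to a single bond, and C8-C3 drops to a single bond. The product `O=C1CC[N:9]2[CH2:4][C@@H:8](C3CC3)[CH2:3][N:2]12` has a new five-membered ring of N9, C4, C8, C3 and N2, fused to the original ring along the nitrogen-nitrogen bond; it carries no formal charges, and C8 is now a stereocentre bearing the cyclopropyl group. Electronic energies in the gas phase, barriers from the separated molecules; both levels on geometries from B3LYP-D3(BJ)/def2-SVP. The barrier of this step: 16.0 kcal/mol at B3LYP/def2-SVP; 7.6 kcal/mol at B3LYP-D3(BJ)/def2-SVP; the move, -8.4 kcal/mol. The class's own record, 339 steps computed alike: a median move of -9.6 kcal/mol, eight of ten from -10.8 kcal/mol to -8.3 kcal/mol: this step lies inside that span. The B3LYP-D3(BJ)/def2-SVP barrier of a next step computed alike is estimated from its B3LYP/def2-SVP barrier by adding the class's median, and 1.3 kcal/mol is the allowance: among the steps counted the allowance covered eight of ten or more. This step's own barriers, 16.0 kcal/mol at B3LYP/def2-SVP and 7.6 kcal/mol at B3LYP-D3(BJ)/def2-SVP, differ by 8.4 kcal/mol; the class's median added gives a sum of 6.4 kcal/mol, 1.2 kcal/mol away: within the allowance. The 339 steps counted include this step.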